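`CC(C)(C)O[C:1](=[CH2:7])[CH2:4][O:6][C:5]#[N:2]`

Notes to self. C1 carries a tert-butoxy group and is bonded to two methylene ends, C7 by a double bond and C4 by a single bond. C4 bears O6, and O6 leads to C5, which has a triple bond to the terminal N2.

The reaction with labels: `CC(C)(C)O[C:1](=[CH2:7])[CH2:4][O:6][C:5]#[N:2]>>CC(C)(C)O[C:1]([CH2:7][N:2]=[C:5]=[O:6])=[CH2:4]`.

N2-C7 forms and O6-C4 breaks in the same step. C1-C7 drops to a single bond, N2-C5 drops to a double bond, C4-C1 rises to a double bond, and C5-O6 rises to a double bond. The step drawn here, read from left to right, is a [3,3]-sigmatropic rearrangement of an allylic cyanate or thiocyanate to an isocyanate or isothiocyanate. In the transition state the reacting atoms form a ring of six atoms.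

From these structures one would expect a shift that is intrinsically easy. The forecaster reasoned that the breaking bond at C4 should put some positive, cation-like character on the carbon framework. It mistakenly thought that the oxygen lone pair on C1 should stabilize that charge, though C1 is the middle carbon of the allyl unit, where a donor cannot delocalize the charge that sits on the ends, C4 and C7. The forecaster concluded that the barrier should sit somewhat below that of an unsubstituted allyl cyanate. The forecaster expected a strongly downhill step, since the isocyanate group should be far more stable than the cyanate group. It reasoned that the enol ether would be retained on both sides. It thought the reaction energy should then be essentially that of the parent conversion.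

Now the numbers. The setting, unless another is named: electronic energy, ωB97M-V/def2-TZVP//B3LYP-D3(BJ)/def2-SVP, the gas phase, with a barrier measured from the reactant at its lowest located minimum. The saddle point lies at a barrier of 23.8 kcal/mol at ωB97M-V/def2-TZVP//B3LYP-D3(BJ)/def2-SVP in the gas phase, in electronic energy, above the reactant at its lowest located minimum. As for that climb, the blind forecast of 22.0 kcal/mol for the barrier in electronic energy above the reactant at its lowest located minimum at ωB97M-V/def2-TZVP//B3LYP-D3(BJ)/def2-SVP in the gas phase was 1.8 kcal/mol too low, which counts as a hit.

Next come the other kinds of energy, one at a time. With zero-point energy included, the step shows a barrier of 22.2 kcal/mol at ωB97M-V/def2-TZVP//B3LYP-D3(BJ)/def2-SVP in the gas phase, in electronic energy with zero-point energy, above the reactant at its lowest located minimum. Enthalpy gives a barrier of 21.9 kcal/mol at ωB97M-V/def2-TZVP//B3LYP-D3(BJ)/def2-SVP in the gas phase, in enthalpy, above the reactant at its lowest located minimum. Free energy with harmonic vibrations comes to a barrier of 22.7 kcal/mol at ωB97M-V/def2-TZVP//B3LYP-D3(BJ)/def2-SVP in the gas phase, in free energy (harmonic, 1 atm), above the reactant at its lowest located minimum.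

The treatment of low modes after Grimme gives each vibration an entropy between that of a harmonic oscillator and that of a free rotor, closer to the rotor the softer the vibration, while zero-point energy and enthalpy stay harmonic. Treated that way, the free energy stands at a barrier of 22.4 kcal/mol at ωB97M-V/def2-TZVP//B3LYP-D3(BJ)/def2-SVP in the gas phase, in free energy (low modes after Grimme, 1 atm), above the reactant at its lowest located minimum. Switching the standard state, the harmonic free energy gives a barrier of 22.7 kcal/mol at ωB97M-V/def2-TZVP//B3LYP-D3(BJ)/def2-SVP in the gas phase, in free energy (harmonic, 1 M), above the reactant at its lowest located minimum. The low-mode treatment at that state gives a barrier of 22.4 kcal/mol at ωB97M-V/def2-TZVP//B3LYP-D3(BJ)/def2-SVP in the gas phase, in free energy (low modes after Grimme, 1 M), above the reactant at its lowest located minimum.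

The step ends at a reaction energy of -25.7 kcal/mol at ωB97M-V/def2-TZVP//B3LYP-D3(BJ)/def2-SVP in the gas phase, in electronic energy, between the minima at the two ends of the path. The same step shows a reaction energy of -29.7 kcal/mol at B3LYP-D3(BJ)/def2-SVP in the gas phase, in electronic energy, between the minima at the two ends of the path. It also has a reaction energy of -28.6 kcal/mol at ωB97M-V/def2-TZVP//B3LYP-D3(BJ)/def2-SVP in the gas phase, in electronic energy, between the reactant and the product, each at its lowest located minimum. The blind forecast of -25.0 kcal/mol for the reaction energy in electronic energy between the reactant and the product, each at its lowest located minimum at ωB97M-V/def2-TZVP//B3LYP-D3(BJ)/def2-SVP in the gas phase was 3.6 kcal/mol too high.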